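What becomes of this step's barrier between two kinds of calculation, and what do I allow for on a next step of its kind?

Start with the groups on the reacting atoms, as they are drawn in `C[C:6]#[N+:9][CH2-:5].CCS[CH:7]=[CH2:2]>>CCS[C@@H:7]1[CH2:5][N:9]=[C:6](C)[CH2:2]1`. As drawn, from left to right, this step is a 1,3-dipolar cycloaddition of a nitrile ylide to an alkene.

Look at the ylide, `C[C:6]#[N+:9][CH2-:5]`. C6 bears a methyl group and is triply bonded to N9. N9 carries the formal positive charge and links C6 to C5. C5 is a methylene end with two hydrogens and the formal negative charge. The ylide is therefore a chain of three atoms, and its two ends, C6 and C5, are the atoms that react.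

The alkene, `CCS[CH:7]=[CH2:2]`, has two reacting ends of its own. C7 bears one hydrogen and a sulfur atom, and that sulfur carries an ethyl group. C2 is a methylene end with two hydrogens. Each molecule thus brings one end with a substituent, C6 and C7, and one methylene end, C5 and C2.

Now pair the ends. C6-C2 forms and joins the methyl-bearing end of the ylide to the methylene end of the alkene. C5-C7 forms and joins the methylene end of the ylide to the sulfur-bearing end of the alkene. C2-C7 drops to a single bond.

The product, `CCS[C@@H:7]1[CH2:5][N:9]=[C:6](C)[CH2:2]1`, is a neutral five-membered ring of four carbons and one nitrogen. In this new ring N9 stands in a double bond to C6, which still bears its methyl group. C5 and C2 are ring methylene groups, and C7 bears the sulfur group and one hydrogen and is drawn as a stereocentre.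

Both barriers are electronic energies in the gas phase, counted from the separated molecules, on geometries from B3LYP-D3(BJ)/def2-SVP. From B3LYP-D3(BJ)/def2-SVP to B3LYP-D3(BJ)/def2-TZVP this step's barrier goes from 2.1 kcal/mol to 3.8 kcal/mol: by +1.7 kcal/mol. Among the 104 steps of its class computed alike the median move is +1.8 kcal/mol; between +1.4 kcal/mol and +2.2 kcal/mol lie eight of ten: this step lies inside that span. The barrier at B3LYP-D3(BJ)/def2-SVP with the class's median added came within 0.4 kcal/mol of the barrier at B3LYP-D3(BJ)/def2-TZVP in eight of ten or more of these steps: allow for as much on a next step of the class. For this step the sum is 3.9 kcal/mol and the barrier at B3LYP-D3(BJ)/def2-TZVP 3.8 kcal/mol: 0.1 kcal/mol apart, within the allowance; with nothing added the two barriers lie 1.7 kcal/mol apart; this step is itself among the 104 steps counted.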